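`CC(=O)[N-:8]/[N+:5](C)=[N:4]/C.CO[C:3](C)=[CH2:2]`

Two bonds have to be made, N4-C2 and N8-C3, and none has to be broken outright, in the reaction as drawn: `CC(=O)[N-:8]/[N+:5](C)=[N:4]/C.CO[C:3](C)=[CH2:2]>>CO[C@:3]1(C)[N:8](C(C)=O)[N:5](C)[N:4](C)[CH2:2]1`.

As drawn, from left to right, this step is a 1,3-dipolar cycloaddition of an azimine to an alkene.

What are the two molecules? The azimine is a chain of three nitrogen atoms, N8, N5 and N4. N8 carries the formal negative charge and an acetyl group. N5, the middle atom, carries the formal positive charge and a methyl group. N4 carries a methyl group and is double-bonded to N5. The alkene has a methylene end, C2, and a substituted end, C3, which bears a methoxy group and a methyl group.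

Which atom meets which? The methylene end C2 bonds to N4, and C3 bonds to N8.

What becomes of the double bonds? N4-N5 drops to a single bond, and C2-C3 drops to a single bond. The drawn product has no formal charges.

What closes? The product is a five-membered ring of C3, N8, N5, N4 and C2. C3 is drawn as a stereocentre.

As its zero a barrier has the separated molecules; one level serves throughout, B3LYP-D3(BJ)/def2-SVP, and the energies are electronic; no structure was relaxed in a solvent model: each such model acts on the gas-phase geometries as they are.

For this step a barrier of 8.7 kcal/mol in the gas phase stands beside one of 10.6 kcal/mol in a conductor-like polarizable continuum model of toluene, and the shift is +1.9 kcal/mol.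

Taking the 203 counted steps of the class together, this change of medium moves the barrier by +2.3 kcal/mol in the median; +1.0 kcal/mol to +3.5 kcal/mol covers eight of ten steps; this step belongs to those counted and lies within that span.

Where a further step of this class comes in, its barrier in the gas phase plus 2.3 kcal/mol stands for the one in the conductor-like model of toluene, plus or minus 1.3 kcal/mol, the farthest that the span runs from its median; the margin takes up the spread of the shift: how near a continuum model comes to a real solvent is another matter; with 1.3 kcal/mol of margin on 2.3 kcal/mol, eight cases of ten share the sign of the shift, while its size runs from +1.0 kcal/mol to +3.5 kcal/mol.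

Worked through for this step, 8.7 kcal/mol plus 2.3 kcal/mol equals 11.0 kcal/mol, and the calculation in the conductor-like model of toluene has 10.6 kcal/mol, a distance of 0.4 kcal/mol, inside the margin; had nothing been added, 1.9 kcal/mol would lie between the two. The transition state computed for this step is the exo one. Endo and exo go by the alkene's methyl group here, and not by its ether group. On the same geometries the more reliable ωB97M-V/def2-TZVP gives this step a gas-phase barrier of 17.3 kcal/mol.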